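Let us begin at the reactant end of the path, with two molecules in front of you. Here is the reaction as drawn: `C[N-:3][N+:7]#[C:4]c1ccc(F)cc1.COC[C:5]#[CH:1]>>COC[c:5]1[c:4](-c2ccc(F)cc2)[n:7][n:3](C)[cH:1]1`. The step drawn here, read from left to right, is a 1,3-dipolar cycloaddition of a nitrile imine to an alkyne.

Take the nitrile imine, `C[N-:3][N+:7]#[C:4]c1ccc(F)cc1`, and read along its chain of three atoms. C4 carries the fluorophenyl ring and is joined to N7 by a triple bond. N7 bears a formal positive charge. N3 bears a formal negative charge, carries a methyl group and is joined to N7 by a single bond. Now look at the alkyne, `COC[C:5]#[CH:1]`. C1 is the terminal carbon and carries one hydrogen, while C5 carries the methoxymethyl group.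

Turn to the other side of the arrow, `COC[c:5]1[c:4](-c2ccc(F)cc2)[n:7][n:3](C)[cH:1]1`. The new ring there has five atoms. Walk round it and you meet C5, C4, N7, N3 and C1. The two bonds that form are C4-C5 and N3-C1. C4 keeps its fluorophenyl ring, C5 keeps the methoxymethyl group, N3 keeps its methyl group and C1 keeps its hydrogen. So the nitrogen with the methyl group ends up bonded to the terminal carbon of the alkyne.

Keep two conventions in mind from here on. Barriers are counted from the complex of the two partners; unless something else is named they are given in electronic energy, in the gas phase, at B3LYP-D3(BJ)/def2-SVP. Also, bond orders are Wiberg bond orders in the IAO basis.

Where does the transition state lie? The transition state is reached at 22% of the stretch of the path in which the bonds change. And how far have the two forming bonds come at that spot? Early or late is judged here by the bond orders: on average the two forming bonds have come 15% of their way at the transition state (early under 40%, late over 60%), which makes it early; the place on the way, in per cent of the stretch, is a second measure. How high is the barrier? The calculation gives a barrier in electronic energy above the complex of the two partners at B3LYP-D3(BJ)/def2-SVP in the gas phase that comes to 7.4 kcal/mol. Beside that stands a barrier in electronic energy above the complex of the two partners at ωB97M-V/def2-TZVP//B3LYP-D3(BJ)/def2-SVP in the gas phase that comes to 9.5 kcal/mol.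

Now keep your eye on C4 and C5, and on N3 and C1, the atoms that pair up in the new ring. At 25% of the stretch of the path in which the bonds change the electronic energy at B3LYP-D3(BJ)/def2-SVP in the gas phase is 7.3 kcal/mol above the complex of the two partners, with C4-C5 at 2.38 Å (bond order 0.23), N3-C1 at 2.30 Å (0.24).

Do the two bonds change one after the other, or do they move as a pair? Along the path N3-C1 and C4-C5 change together. Along the path the bonds change in one stage. By which point has each of them made half of its change? N3-C1 has made half of its change by 51% of the stretch of the path in which the bonds change, and C4-C5 has made half of its change by 52% of that stretch.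

Go on along the path and look again at the new bonds C4-C5 and N3-C1. At 75% of the stretch of the path in which the bonds change the electronic energy at B3LYP-D3(BJ)/def2-SVP in the gas phase is 49.1 kcal/mol below the complex of the two partners, with C4-C5 at 1.73 Å (bond order 0.97), N3-C1 at 1.66 Å (0.96). Note that the path goes on beyond the point at 75% of that stretch: the energy there is still 58.7 kcal/mol above the minimum at the product end of the path. The calculation gives a reaction energy of -107.8 kcal/mol in electronic energy between the minima at the two ends of the path at B3LYP-D3(BJ)/def2-SVP in the gas phase.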